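`C[C:3]1(C)[O:1][CH:4]=[C:7]1c1ccoc1`

Note to self, start from the substituents: C3 carries two methyl groups, C7 carries a furan ring, bonded through a ring carbon that is not adjacent to the furan oxygen, and C4 carries a single hydrogen. The step as drawn: `C[C:3]1(C)[O:1][CH:4]=[C:7]1c1ccoc1>>C[C:3](C)=[C:7](c1ccoc1)[CH:4]=[O:1]`. As drawn, from left to right, this step is a four-electron ring opening of a 2H-oxete. The reactant is a four-membered ring of one oxygen and three carbons, with one carbon-carbon double bond in the ring. The product is an open-chain aldehyde that also has a carbon-carbon double bond, and it is made of the same atoms as the reactant. O1-C3 breaks, the one bond that is gone outright, and O1 is left bonded to C4 alone. No pair of atoms that stood apart in the reactant is bonded in the product: what is new on the product side is two double bonds in new places. O1-C4 rises to a double bond, with C4 as the aldehyde carbon and O1 as the aldehyde oxygen. C7-C3 rises to a double bond. C4-C7 drops to a single bond. The geometries, the harmonic frequencies and the energies all come from one level, B3LYP-D3(BJ)/def2-SVP in the gas phase; both reaction energies are taken between the reactant and the product, each at its lowest located minimum, the reactant side's energy being taken off the product side's; the class is one in which one molecule becomes another; each species counts as an ideal gas at 1 atm, 298.15 K. This step has an electronic reaction energy of -20.0 kcal/mol; in free energy it stands at -21.5 kcal/mol: a correction of -1.5 kcal/mol. The entropy term alone comes to -1.2 kcal/mol: as many molecules leave as entered, and what changes is mostly vibration; zero-point energy and thermal enthalpy make up the other -0.3 kcal/mol of the correction. Whatever the class, over 14,077 computed steps in which one molecule becomes another, the largest with 26 non-hydrogen atoms, the median of the corrections is 0.0 kcal/mol and four in five fall between -1.7 kcal/mol and +2.8 kcal/mol; where no class is known, nothing is added to the electronic reaction energy; keep a margin of 2.8 kcal/mol. In this class by itself 319 steps are counted: a median correction of -1.3 kcal/mol, with four in five from -2.0 kcal/mol to -0.7 kcal/mol; this step lies inside that range. With the class known, take 1.3 kcal/mol off a further step's electronic reaction energy to get the one in free energy, with a margin of 0.7 kcal/mol, as far as that range reaches from the median; such a margin covers the correction alone and says nothing of how accurate either reaction energy is. On this step the coarser rule adds nothing: -20.0 kcal/mol against -21.5 kcal/mol computed, 1.5 kcal/mol apart, inside the coarser rule's margin of 2.8 kcal/mol. By the class's rule the estimate is -20.0 kcal/mol less 1.3 kcal/mol, or -21.3 kcal/mol: a gap of 0.2 kcal/mol to the computed -21.5 kcal/mol, inside that rule's margin of 0.7 kcal/mol; on this step the class's rule is the closer of the two.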